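Look at the groups on and next to the reacting atoms in `C[Se@@:4]([CH2:7][C:2](c1ccccc1F)=[CH2:3])=[O:6]>>C[Se:4][O:6][CH2:3][C:2](c1ccccc1F)=[CH2:7]`: selenium, Se4, carries a methyl group, and C2 carries a phenyl ring with a fluorine on the ring carbon next to the point of attachment. As drawn, from left to right, this step is a [2,3]-sigmatropic rearrangement of an allylic sulfoxide or selenoxide (the Mislow-Evans type). What does selenium hold in the reactant `[CH2:3]=[C:2]([CH2:7][Se@:4](C)=[O:6])c1ccccc1F`? As drawn, Se4 has three partners: the methyl carbon, O6 through a double bond, and the methylene carbon C7. The reactant is drawn with a defined configuration at Se4. From C7 the chain runs to C2, and C2 is double-bonded to the methylene end C3. So the three carbons C7, C2 and C3 form an allyl unit, tied to selenium through C7, with C3 free at its other end. Which bonds change? One bond forms: C3-O6, joining the oxygen on selenium to that free methylene end. One bond breaks: C7-Se4. Along the chain, C2-C7 rises to a double bond and C3-C2 drops to a single bond, while Se4-O6 drops to a single bond. At the saddle point the reacting atoms C3, C2, C7, Se4 and O6 form a ring of five atoms. And what is new in the product `[CH2:7]=[C:2]([CH2:3][O:6][Se:4]C)c1ccccc1F`? It holds a selenium-oxygen-carbon link: Se4 now bears the methyl group and O6, C3 bears O6, and C7 is the new methylene end on C2. The methyl group and the fluorinated ring keep all their bonds. Barriers from the reactant at its lowest located minimum, in electronic energy, in the gas phase, on geometries optimised at B3LYP-D3(BJ)/def2-SVP. This step's barrier reads 9.8 kcal/mol at B3LYP/def2-SVP and 11.2 kcal/mol at B3LYP-D3(BJ)/def2-SVP, a move by +1.4 kcal/mol. The 99 steps of its class computed alike show -0.8 kcal/mol in the median for that change, eight of ten between -1.5 kcal/mol and +0.1 kcal/mol: this step lies over the upper end of that span. In eight of ten or more of these steps the class's median, added to the barrier at B3LYP/def2-SVP, gave the barrier at B3LYP-D3(BJ)/def2-SVP to within 0.9 kcal/mol: on a next step of the class computed alike allow for that much. For this step the sum did not come within the allowance: 9.0 kcal/mol, 2.2 kcal/mol from its barrier at B3LYP-D3(BJ)/def2-SVP; without the median added the miss is 1.4 kcal/mol; this step is one of the 99 steps counted.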